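Read as drawn, the ketene `C[C:4](=[C:6]=O)C(C)C` is common to both reactions. Its terminal carbon C4 bears a methyl and an isopropyl group, and C6 is the central carbon, double-bonded to C4 and to its own oxygen. The aldehydes differ in a single group: `CC(C)[CH:3]=[O:8]` has an isopropyl group on the carbonyl carbon C3, and `O=CC(F)(F)F` has a trifluoromethyl group at that position. The labelled reaction of the isopropyl member is `CC(C)[C:4](C)=[C:6]=O.CC(C)[CH:3]=[O:8]>>CC(C)[C@:4]1(C)[C:6](=O)[O:8][C@@H:3]1C(C)C`. Two bonds form, C4-C3 and C6-O8, while C4-C6 and C3-O8 each drop to a single bond. The drawn product, `CC(C)[C@H:3]1[O:8][C:6](=O)[C@@:4]1(C)C(C)C`, holds a four-membered ring. The varied group sits directly on C3, an atom that gains a new bond to C4.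

The forecaster reasoned that the difference in barrier would have to come entirely from the aldehyde. It pictured C4 as the nucleophilic end of the ketene, acting on C3. It reasoned that a trifluoromethyl group next to C3 would make that carbon much more electrophilic and would lower the energy of the empty carbonyl orbital. It expected this to strengthen the interaction between C4 and C3. The forecaster judged that the isopropyl aldehyde would be a weaker electrophile at carbon. It also expected the isopropyl group to hinder the close approach of C3 to the substituted C4. The forecaster concluded that the trifluoromethyl member would have the clearly lower barrier.

Energies are given in electronic energy at ωB97M-V/def2-TZVP//B3LYP-D3(BJ)/def2-SVP in the gas phase, unless something else is named, and a barrier is counted from the separated molecules. On the barriers themselves, the blind forecast that the trifluoromethyl member would have the lower barrier holds: the barrier in electronic energy above the separated molecules at ωB97M-V/def2-TZVP//B3LYP-D3(BJ)/def2-SVP in the gas phase for the isopropyl member, 27.2 kcal/mol, is higher than that for the trifluoromethyl member, 20.2 kcal/mol. As to the gap between the members, the barrier in electronic energy above the separated molecules at ωB97M-V/def2-TZVP//B3LYP-D3(BJ)/def2-SVP in the gas phase of the trifluoromethyl member lies 7.0 kcal/mol below that of the isopropyl member. The blind forecast of 5.0 kcal/mol for the gap by which the trifluoromethyl member would lie below the other, both barriers taken in electronic energy above the separated molecules at ωB97M-V/def2-TZVP//B3LYP-D3(BJ)/def2-SVP in the gas phase, came out 2.0 kcal/mol too small, which counts as a hit. The level used for the geometries has its own pair of barriers, and the barrier in electronic energy above the separated molecules at B3LYP-D3(BJ)/def2-SVP in the gas phase for the trifluoromethyl member, 18.1 kcal/mol, is lower than that for the isopropyl member, 22.9 kcal/mol.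

Each member now has its transition state to inspect, taken bond by bond. Bond orders are Wiberg bond orders in the IAO basis and charges are IAO charges, at B3LYP-D3(BJ)/def2-SVP. The varied group stands on C3. The bond to ask about next is C4-C3, the new bond at that atom. In the optimised structures, C4-C3 at the transition state of the isopropyl member, 2.52 Å, is longer than that bond at the transition state of the trifluoromethyl member, 1.94 Å. The other new bond is C6-O8. Here the calculation finds that C6-O8 at the transition state of the trifluoromethyl member, 2.23 Å, is longer than that bond at the transition state of the isopropyl member, 1.71 Å. Read within one structure, at the transition state of the trifluoromethyl member, C4-C3 is further along than C6-O8. For the position of the saddle point on the path, the transition state is early in both members.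

The end of the step comes next. As computed, the reaction energy in electronic energy between the separate, relaxed molecules of the two sides at ωB97M-V/def2-TZVP//B3LYP-D3(BJ)/def2-SVP in the gas phase for the trifluoromethyl member, -40.2 kcal/mol, is lower than that for the isopropyl member, -33.1 kcal/mol.

The four reacting atoms remain, beginning with the carbon that bears the varied group. At C3, the calculation has it that the charge on C3 at the transition state of the trifluoromethyl member, 0.15 e, is more negative than that at the transition state of the isopropyl member, 0.22 e. Its partner in the new carbon-carbon bond is C4, and the charge on C4 at the transition state of the trifluoromethyl member, -0.10 e, is more positive than that at the transition state of the isopropyl member, -0.14 e. Across the ketene, at the central carbon, the charge on C6 at the transition state of the trifluoromethyl member, 0.53 e, is more positive than that at the transition state of the isopropyl member, 0.42 e. That leaves the carbonyl oxygen. The charge on O8 at the transition state of the trifluoromethyl member, -0.56 e, is more negative than that at the transition state of the isopropyl member, -0.36 e.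

Does the charge on O8 go along with the barrier in this pair?

In this pair the lower barrier in electronic energy above the separated molecules at ωB97M-V/def2-TZVP//B3LYP-D3(BJ)/def2-SVP in the gas phase goes with the more negative charge on O8 at the transition state.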